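`Fc1c(F)c(F)c([C@@H:9]([CH:4]=[CH2:3])[O:5][C:7]#[N:8])c(F)c1F`

Six atoms carry every change in this step: C9, C4, C3, N8, C7 and O5, which form a ring of six atoms at the saddle point. In the reactant `Fc1c(F)c(F)c([C@@H:9]([CH:4]=[CH2:3])[O:5][C:7]#[N:8])c(F)c1F` the carbon C9 bears the pentafluorophenyl ring, the vinyl group C4-C3 and the oxygen O5 of a cyanate group, whose carbon C7 is triply bonded to the terminal nitrogen N8. In the product `Fc1c(F)c(F)c(/[CH:9]=[CH:4]\[CH2:3][N:8]=[C:7]=[O:5])c(F)c1F` the nitrogen is attached to the former vinyl terminus, and the oxygen ends an isocyanate group. Reading the two drawings against each other, N8-C3 forms and O5-C9 breaks. Within the cyanate unit, C7-O5 rises to a double bond while N8-C7 drops to a double bond. In the carbon chain, C9-C4 rises to a double bond and C4-C3 drops to a single bond. One bond is made and one is lost, and the four bonds between them exchange their orders around the ring.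

The structures say which bonds change; they are silent on the cost. How high does the saddle point lie above the cyanate, and how much does that figure depend on the level chosen to evaluate it? A convention is needed for what comes next: barriers are counted from the reactant at its lowest located minimum; unless something else is named they are given in electronic energy, in the gas phase, at B3LYP-D3(BJ)/def2-SVP. The saddle point and the minima on both sides were optimised at B3LYP-D3(BJ)/def2-SVP, and every other level enters as a single point on those structures. For the geometry's own level the result is a 14.4 kcal/mol barrier in electronic energy above the reactant at its lowest located minimum at B3LYP-D3(BJ)/def2-SVP in the gas phase. The overall change at that level is a reaction energy of -35.5 kcal/mol in electronic energy between the separate, relaxed molecules of the two sides at B3LYP-D3(BJ)/def2-SVP in the gas phase.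

The first alternative differs from the geometry's own level in name by the basis set alone. Here the calculation finds a 13.2 kcal/mol barrier in electronic energy above the reactant at its lowest located minimum at B3LYP-D3(BJ)/6-31G(d)//B3LYP-D3(BJ)/def2-SVP in the gas phase, accompanied by a reaction energy of -31.9 kcal/mol in electronic energy between the separate, relaxed molecules of the two sides at B3LYP-D3(BJ)/6-31G(d)//B3LYP-D3(BJ)/def2-SVP in the gas phase. Stated as a difference, going from B3LYP-D3(BJ)/def2-SVP to B3LYP-D3(BJ)/6-31G(d)//B3LYP-D3(BJ)/def2-SVP, in electronic energy in the gas phase, lowers the barrier, counted from the reactant at its lowest located minimum, by 1.2 kcal/mol.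

The second alternative differs in both parts of its name. What is obtained is a 20.4 kcal/mol barrier in electronic energy above the reactant at its lowest located minimum at ωB97M-V/def2-TZVP//B3LYP-D3(BJ)/def2-SVP in the gas phase. For the two sides of the equation the same level yields a reaction energy of -29.4 kcal/mol in electronic energy between the separate, relaxed molecules of the two sides at ωB97M-V/def2-TZVP//B3LYP-D3(BJ)/def2-SVP in the gas phase. Set against the geometry's own level, going from B3LYP-D3(BJ)/def2-SVP to ωB97M-V/def2-TZVP//B3LYP-D3(BJ)/def2-SVP, in electronic energy in the gas phase, raises the barrier, counted from the reactant at its lowest located minimum, by 6.0 kcal/mol.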